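Let us begin with the frontier orbitals of the two molecules on the board. Partner A is `c1ccc(-[c:1]2[cH:3][cH:4][cH:9]o2)cc1`, which bears C1, C3, C4 and C9, and partner B is `C/[CH:6]=[CH:8]\C=O`, which bears C6 and C8. Partner A has the HOMO of partner A at -5.8 eV at B3LYP-D3(BJ)/def2-SVP and the LUMO of partner A at -1.1 eV at B3LYP-D3(BJ)/def2-SVP. Partner B has the HOMO of partner B at -6.9 eV at B3LYP-D3(BJ)/def2-SVP and the LUMO of partner B at -1.9 eV at B3LYP-D3(BJ)/def2-SVP. Which pairing of a filled orbital with an empty one brings the two levels closer? The gap from the HOMO of partner B to the LUMO of partner A at B3LYP-D3(BJ)/def2-SVP, 5.8 eV, is larger than the gap from the HOMO of partner A to the LUMO of partner B at B3LYP-D3(BJ)/def2-SVP, 3.9 eV.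

Now we write out the step with its labels: `c1ccc(-[c:1]2o[cH:9][cH:4][cH:3]2)cc1.C/[CH:6]=[CH:8]\C=O>>C[C@@H:6]1[C@H:9]2O[C@:1](c3ccccc3)([CH:3]=[CH:4]2)[C@@H:8]1C=O`. The step drawn here, read from left to right, is a Diels-Alder reaction.

Let us read the drawing atom by atom. The new bonds are C1-C8 and C9-C6. C1 and C9 are the two carbons joined to the ring oxygen of partner A, and C1 carries the phenyl group, while C9 carries only hydrogen. On partner B, C8 carries the formyl group and C6 carries the methyl group. Each new bond therefore joins a different pair of neighbours. In the drawn product C3-C4 rises to a double bond, and C1-C3, C4-C9 and C8-C6 each drop to a single bond.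

That leaves us with open questions. Do the two new bonds grow in step, or does one of them run ahead? Does anything stop along the way as an intermediate? Where between the two ends does the saddle point lie?

The optimised saddle point is endo, and its reacting atoms form a ring of six atoms. It has lengths of 2.63 Å for C1-C8 and 1.82 Å for C9-C6 at the transition state. By bond order is meant the Wiberg bond order in the IAO basis, by charge the IAO charge, at B3LYP-D3(BJ)/def2-SVP. We read off a C1-C8 bond order of 0.18 at the transition state and a C9-C6 bond order of 0.62. C1-C8 has covered 20% of the way to its product bond order, and C9-C6 has covered 66% of the way to its product bond order. Along the path C1-C8 lags behind C9-C6. The path has a single stage.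

And the bonds inside partner A? The saddle point carries a C3-C4 bond order of 1.56 at the transition state, a C1-C3 bond order of 1.30 and a C4-C9 bond order of 1.20. As for its place between the two ends, this is a central transition state, and on average the two forming bonds stand at 43% of their change in bond order at the transition state.

Which partner gives up electrons on the way there? Partner A has given up 0.24 e of charge at the transition state, and partner B has taken up 0.24 e of charge at the transition state.

How high is the climb to this point? Unless the sentence names something else, read every energy as free energy (harmonic, 1 M) at B3LYP-D3(BJ)/def2-TZVP on geometries from B3LYP-D3(BJ)/def2-SVP in the gas phase and every barrier as measured from the separated molecules. The calculation finds a 28.8 kcal/mol barrier at B3LYP-D3(BJ)/def2-TZVP//B3LYP-D3(BJ)/def2-SVP in the gas phase, in free energy (harmonic, 1 M), above the separated molecules. And where does the step end? The path closes with a reaction energy of 17.9 kcal/mol at B3LYP-D3(BJ)/def2-TZVP//B3LYP-D3(BJ)/def2-SVP in the gas phase, in free energy (harmonic, 1 M), between the separate, relaxed molecules of the two sides. For steps of this kind the more reliable ωB97M-V/def2-TZVP puts the reaction energy about 10 kcal/mol lower than B3LYP-D3(BJ)/def2-TZVP does, which would make it about +8 kcal/mol in free energy for this step.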